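Look at what sits on the reacting atoms in the drawing: `CO[B:7](OC)[C@@H:9]1[CH:1]=[CH:3][CH:4]=[C:5]1c1cccnc1>>CO[B:7](OC)[C@H:1]1[CH:9]=[C:5](c2cccnc2)[CH:4]=[CH:3]1`. As drawn, from left to right, this step is a [1,5]-sigmatropic shift of a boryl group around a cyclopentadiene ring. Start with B7, the boron atom. What does it carry? Two methoxy groups, and as its third bond the link to C9. C9 is the one saturated carbon of the five-membered ring, and beside B7 it bears one hydrogen. Its two ring neighbours are C1 and C5. C1 bears one hydrogen and is doubly bonded to C3. C5 bears no hydrogen: it carries a pyridyl group, whose nitrogen lies two bonds from the point of attachment, and it is doubly bonded to C4. C3 and C4, joined by a single bond, each bear one hydrogen. Which carbon takes the boron? C1, the neighbour that carries hydrogen, and not C5, the neighbour that carries the pyridyl group. B7-C1 forms and B7-C9 breaks. Around the ring, C9-C5 rises to a double bond, C3-C4 rises to a double bond, C1-C3 drops to a single bond and C4-C5 drops to a single bond. What is new in the product? C1 now bears B7 beside its hydrogen and is the saturated carbon of the ring, while C9 bears a hydrogen alone. On geometries from B3LYP-D3(BJ)/def2-SVP throughout: electronic energies in the gas phase, with barriers from the reactant at its lowest located minimum. This step's barrier is 17.2 kcal/mol at B3LYP-D3(BJ)/def2-SVP and 17.7 kcal/mol at B3LYP-D3(BJ)/def2-TZVP: it moves by +0.5 kcal/mol. Eight of ten of the 61 steps of its class computed alike show a move between +0.3 kcal/mol and +1.1 kcal/mol, with a median of +0.7 kcal/mol: this step lies inside that span. The rule to carry over to a next step of this class computed alike: barrier at B3LYP-D3(BJ)/def2-SVP plus the class's median gives the barrier at B3LYP-D3(BJ)/def2-TZVP, within 0.4 kcal/mol for eight of ten or more of the steps counted. If nothing is added, this step's barrier at B3LYP-D3(BJ)/def2-SVP is 0.5 kcal/mol off the one at B3LYP-D3(BJ)/def2-TZVP; the sum with the median, 17.9 kcal/mol, is 0.2 kcal/mol off, within the allowance. This step is itself among the 61 steps counted.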